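The bonds to be made and broken are read off this drawing, by their atom labels: `C/[N+:1]([CH2-:5])=[CH:9]/[C:4](C)=O.CO[CH:8]=[CH2:7]>>CO[C@H:8]1[CH2:5][N:1](C)[C@H:9]([C:4](C)=O)[CH2:7]1`. The step drawn here, read from left to right, is a 1,3-dipolar cycloaddition of an azomethine ylide to an alkene. Two bonds have to be made, C9-C7 and C5-C8, and no bond is drawn as breaking outright. In the ylide, N1 carries the formal positive charge, a methyl group, a double bond to C9 and a single bond to C5. C5 is a methylene end with the formal negative charge. C9 is the other end of the dipole: it bears one hydrogen and an acetyl group, attached through C4. The alkene is methyl vinyl ether: C8 bears the methoxy group and one hydrogen, and C7 is the methylene end. C7-C8 drops to a single bond, and the double bond at N1 is gone as well. The product has a new five-membered ring of N1, C5, C8, C7 and C9, with a neutral tertiary amine at N1, the methoxy group on a stereocentre at C8 and the acetyl group on a stereocentre at C9. The saddle point in the calculation is endo, with the acetyl carbonyl group s-cis to the N1-C9 double bond. Electronic energies in the gas phase, barriers from the separated molecules; both levels on geometries from B3LYP-D3(BJ)/def2-SVP. This step's barrier is 14.9 kcal/mol at B3LYP/def2-SVP and 6.1 kcal/mol at B3LYP-D3(BJ)/def2-SVP: it moves by -8.8 kcal/mol. In its class the 170 steps computed alike have a median move of -9.2 kcal/mol; eight of ten of those steps lie between -10.6 kcal/mol and -7.5 kcal/mol: this step lies inside that span. For a next step computed alike expect the barrier at B3LYP-D3(BJ)/def2-SVP within 1.7 kcal/mol of its barrier at B3LYP/def2-SVP plus the class's median: eight of ten or more of the steps counted came within the allowance. With no median added, this step's two barriers, 14.9 kcal/mol and 6.1 kcal/mol, are 8.8 kcal/mol apart; adding the median gives 5.7 kcal/mol and leaves 0.4 kcal/mol: within the allowance. This step is itself among the 170 steps counted.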